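This case opens with the substituents on the reacting atoms. In `c1ccc(O/[CH:9]=[CH:8]/[CH:6]=[CH2:4])cc1` a phenoxy group sits on C9, one end of a chain of four carbons, and the other end, C4, is a methylene end. In `FC(F)[CH:5]=[O:1]` a difluoromethyl group sits on the carbonyl carbon C5, and O1 is bonded to C5 alone.

These two molecules can join in two ways. In the ortho pairing the ring closes through two new bonds, C9-C5 and C4-O1, as drawn in `c1ccc(O/[CH:9]=[CH:8]/[CH:6]=[CH2:4])cc1.FC(F)[CH:5]=[O:1]>>FC(F)[C@H:5]1[C@@H:9](Oc2ccccc2)[CH:8]=[CH:6][CH2:4][O:1]1`. In the meta pairing the new bonds are C4-C5 and C9-O1, as drawn in `c1ccc(O/[CH:9]=[CH:8]/[CH:6]=[CH2:4])cc1.FC(F)[CH:5]=[O:1]>>FC(F)[C@@H:5]1[CH2:4][CH:6]=[CH:8][C@@H:9](Oc2ccccc2)[O:1]1`, and C9 ends up bonded to two oxygens, the phenoxy oxygen and O1. In either pairing C5-O1, C9-C8 and C6-C4 drop to single bonds and C8-C6 rises to a double bond. Each pairing comes in an endo and an exo form, which gives four paths: endo ortho, exo ortho, exo meta and endo meta. At each transition state the reacting atoms form a ring of six atoms.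

From the structures alone, the forecaster reasoned that the phenoxy oxygen would push electron density along the diene towards C4. It expected that C5 would be the electrophilic site of the aldehyde. It reasoned that the meta paths would pair exactly these two atoms and that the phenoxy group would stabilize positive character developing at C9. The forecaster judged that the ortho paths would be a mismatch of C5 with the donor-bearing C9 and of O1 with the poorly activated C4. The forecaster expected that both meta paths would lie below both ortho paths. Among the meta paths the forecaster reasoned that contact of the carbon-fluorine bonds with the diene would help the endo orientation. The forecaster expected that the endo meta path would lie lowest with the exo meta path close behind. Among the ortho paths the forecaster thought that the endo orientation would press the difluoromethyl group against the phenoxy group. The forecaster expected that the exo ortho path would lie below the endo ortho path.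

Unless something else is named, an energy here is an electronic energy at ωB97M-V/def2-TZVP on geometries from B3LYP-D3(BJ)/def2-SVP in the gas phase and a barrier is counted from the separated molecules. On the four barriers, the blind forecast that the barriers would rise in the order the endo meta path, the exo meta path, the exo ortho path and the endo ortho path holds as far as the calculation tells them apart: in rising order of the barrier in electronic energy above the separated molecules at ωB97M-V/def2-TZVP//B3LYP-D3(BJ)/def2-SVP in the gas phase: the exo meta path, 10.6 kcal/mol, and the endo meta path, 10.8 kcal/mol, about the same; the endo ortho path, 22.4 kcal/mol, and the exo ortho path, 22.6 kcal/mol, about the same.

For the two meta paths, the barrier in electronic energy above the separated molecules at ωB97M-V/def2-TZVP//B3LYP-D3(BJ)/def2-SVP in the gas phase of the endo meta path and that of the exo meta path lie 0.2 kcal/mol apart, which counts as about the same. The exo meta path and the endo meta path lie too close to name a winner. Between the two exo paths, the barrier in electronic energy above the separated molecules at ωB97M-V/def2-TZVP//B3LYP-D3(BJ)/def2-SVP in the gas phase of the exo ortho path lies 12.0 kcal/mol above that of the exo meta path.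

What sets the transition states apart can be followed through the forming bonds, and the bond orders are of Wiberg's kind, in the IAO basis, at B3LYP-D3(BJ)/def2-SVP. The ortho paths come first. C9-C5 has covered 44% of the way to its product bond order at the transition state of the endo ortho path, and C4-O1 has covered 39% of the way to its product bond order. The two forming bonds have made 42% of their change in bond order on average, and the transition state of the endo ortho path is central. Next comes the exo ortho path, where C9-C5 has covered 42% of the way to its product bond order at the transition state of the exo ortho path, and C4-O1 has covered 39% of the way to its product bond order. The two forming bonds have made 41% of their change in bond order on average, and the transition state of the exo ortho path is central.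

In the meta pair the forming bonds are C4-C5 and C9-O1. C4-C5 has covered 48% of the way to its product bond order at the transition state of the exo meta path, and C9-O1 has covered 21% of the way to its product bond order. C4-C5 is further along than C9-O1 at the transition state of the exo meta path. The two forming bonds have made 34% of their change in bond order on average at the transition state of the exo meta path, and the transition state of the exo meta path is early. The endo meta path has its own values: C4-C5 has covered 48% of the way to its product bond order at the transition state of the endo meta path, and C9-O1 has covered 20% of the way to its product bond order. At the transition state of the endo meta path, C4-C5 is further along than C9-O1. The two forming bonds have made 34% of their change in bond order on average at the transition state of the endo meta path, and the transition state of the endo meta path is early.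

For the four transition states side by side, in rising order of the synchronicity at the transition state: the endo meta path, 0.58, and the exo meta path, 0.60, about the same; the endo ortho path, 0.94, and the exo ortho path, 0.97, about the same.

Does the share of bond change made at the transition state go along with the barrier?

Among the four paths, in every pair that differs in both, the lower barrier in electronic energy above the separated molecules at ωB97M-V/def2-TZVP//B3LYP-D3(BJ)/def2-SVP in the gas phase goes with the smaller mean share of their change in bond order that the two forming bonds have made at the transition state.

Now the reaction energies. In rising order of the reaction energy in electronic energy between the separate, relaxed molecules of the two sides at ωB97M-V/def2-TZVP//B3LYP-D3(BJ)/def2-SVP in the gas phase: the exo meta path, -40.3 kcal/mol; the endo meta path, -38.9 kcal/mol; the endo ortho path, -30.8 kcal/mol; the exo ortho path, -29.6 kcal/mol.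

Does the reaction energy go along with the barrier?

Among the four paths, in every pair that differs in both, the lower barrier in electronic energy above the separated molecules at ωB97M-V/def2-TZVP//B3LYP-D3(BJ)/def2-SVP in the gas phase goes with the lower reaction energy between the separate, relaxed molecules of the two sides.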